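As drawn, the two reactants are `C=[CH:3][NH:8]C` and `N[CH:1]=[O:9]`. In the amine partner, N8 carries a methyl group, a hydrogen and the vinyl carbon C3, which is itself doubly bonded to a terminal methylene group. In the amide partner, C1 bears an amino group and a hydrogen and is doubly bonded to O9. The product, `C=[CH:3][O:9][C@H:1](N)[NH:8]C`, holds C1 as a carbon with four single bonds: to its amino group, to its hydrogen, to N8 and to O9. The vinyl group now sits on oxygen.

Setting the drawings side by side gives the list of changes. N8-C1 forms, C3-O9 forms, and N8-C3 breaks, while C1-O9 drops to a single bond. The four atoms C1, O9, C3 and N8 make up a ring of four at the transition state, so the vinyl group is handed from nitrogen to oxygen while nitrogen binds the carbonyl carbon. Two questions arise from the drawings alone. How close are the reacting atoms at the saddle point? Which of the changes at N8 has come further, the new bond to C1 or the loss of the bond to C3?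

On geometry, the calculation gives lengths of 1.54 Å for N8-C1 and 1.73 Å for C3-O9 and 1.70 Å for N8-C3 at the transition state. Distances alone do not rank bonds of different kinds, and a common scale is needed; the bond orders are of Wiberg's kind, in the IAO basis and the charges are IAO charges, at B3LYP-D3(BJ)/def2-SVP on the data set's geometries. On that scale the calculation gives a bond order of 0.84 for N8-C1 at the transition state and a bond order of 0.66 for N8-C3. For the two bonds at nitrogen, at the transition state, N8-C3 is less advanced than N8-C1. Expressed as shares, N8-C1 stands at 84% of its change in bond order at the transition state, and N8-C3 stands at 44% of its change in bond order. For the two new bonds, the bond order of C3-O9 at the transition state, 0.55, is smaller than that of N8-C1, 0.84, and C3-O9 stands at 52% of its change in bond order at the transition state. What has become of the carbonyl bond? The calculation gives a bond order of 1.07 for C1-O9. Where is the charge in the four-membered ring? The calculation places -0.54 e on O9 and 0.29 e on C1. As to where the transition state stands between the two sides, on average the three forming and breaking bonds stand at 60% of their change in bond order, and the saddle point is central.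

The remaining questions concern energy: how high is the barrier, and how do the two sides compare? A convention is stated once: unless something else is named, an energy here is an electronic energy at B3LYP-D3/TZVP in the gas phase, and a barrier is counted from the separate reactants, each as the data set optimised it on its own. The energies are the RGD1 data set's own, at B3LYP-D3/TZVP; the set assigned the saddle point to this reaction with a trained classifier and reports no path followed from it at a DFT level; bond orders and charges are ours, at B3LYP-D3(BJ)/def2-SVP on the data set's geometries. For the forward direction the calculation gives a barrier of 65.3 kcal/mol in electronic energy at B3LYP-D3/TZVP in the gas phase (above the separate reactants, each as the data set optimised it on its own). The comparison of the two sides comes out as a reaction energy of 10.8 kcal/mol in electronic energy at B3LYP-D3/TZVP in the gas phase (between the molecules of the two sides, each as the data set optimised it on its own). For the way back, the calculation gives a reverse barrier of 54.5 kcal/mol in electronic energy at B3LYP-D3/TZVP in the gas phase (above the product as the data set optimised it on its own).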